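The step as drawn is `C/[N:8]=[C:6](\C)[O:4][c:5]1ccc(Br)cc1>>C[N:8]([C:6](C)=[O:4])[c:5]1ccc(Br)cc1`. As drawn, from left to right, this step is a Chapman rearrangement. The reactant is an open-chain imidate. Its central carbon C6 carries a methyl group, a single bond to O4 and a double bond to N8, and N8 carries a methyl group of its own. O4 links C6 to C5, the ipso carbon of a benzene ring, and a bromine atom stands para to C5 on that ring. C5 and N8 are three bonds apart in the reactant, through O4 and C6. The product is an amide in which N8 is bonded to three carbons: its methyl carbon, C6 and the ring carbon C5. C6 carries the methyl group and a double bond to O4. Between these structures, C5-N8 forms and C5-O4 breaks, and C5 passes from O4 to N8. O4-C6 rises to a double bond, and C6-N8 drops to a single bond. Both molecules are neutral as drawn. The level is B3LYP-D3(BJ)/def2-SVP throughout, and the kind of energy is electronic; every barrier is taken from the reactant at its lowest located minimum; no structure was relaxed in a solvent model: each such model acts on the gas-phase geometries as they are. For this step the calculation gives a barrier of 40.1 kcal/mol in the gas phase and of 37.0 kcal/mol in a conductor-like polarizable continuum model of acetonitrile; the shift with the change of medium is -3.1 kcal/mol. Looking at all 151 counted steps of this class, the shifts centre on a median of -2.1 kcal/mol, with eight of ten inside -3.5 kcal/mol to -1.1 kcal/mol; this step, itself counted, lies within that span. Where a further step of this class comes in, the barrier in the conductor-like model of acetonitrile is estimated as the one in the gas phase less 2.1 kcal/mol; that estimate has a margin of 1.4 kcal/mol, the farthest that the span runs from its median; the margin speaks of the shift alone and leaves open whether the continuum model is right; the margin of this class is larger than half of its median shift (1.4 kcal/mol against 2.1 kcal/mol): in eight of ten counted steps the barrier shifts the same way, by -3.5 kcal/mol at one end and -1.1 kcal/mol at the other. Carried out on this step, the rule gives 40.1 kcal/mol less 2.1 kcal/mol, that is 38.0 kcal/mol, and the calculation in the conductor-like model of acetonitrile has 37.0 kcal/mol; the two lie 1.0 kcal/mol apart, inside the margin; the barrier in the gas phase, left as it is, lies 3.1 kcal/mol from the value computed in the conductor-like model of acetonitrile.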